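In `FC(F)[CH2:7][OH:9]` the carbon C7 carries the hydroxyl oxygen O9, the hydrogen H7 and a difluoromethyl group, and O9 carries H9. In `C[C:8](c1ncco1)=[O:4]` the carbonyl carbon C8 is double-bonded to O4 and carries a methyl group and an oxazole ring, joined through the ring carbon that stands between nitrogen and oxygen. The two meet in the step `FC(F)[CH2:7][OH:9].C[C:8](c1ncco1)=[O:4]>>FC(F)[CH:7]=[O:9].C[C@@H:8](c1ncco1)[OH:4]`. As drawn, H7-C8 and H9-O4 form, H7-C7 and O9-H9 break, C7-O9 rises to a double bond and C8-O4 drops to a single bond.

As drawn, from left to right, this step is an uncatalysed transfer of two hydrogens from an alcohol to a carbonyl group.

From the structures alone, the forecaster pictured both hydrogens moving in one concerted event. It reasoned that no metal would hold the two oxygens or polarize the carbonyl. It thought that hydridic character on H7 and cation-like character at C7 would have to build up at once. The difluoromethyl group was expected to oppose that positive charge. The forecaster concluded that the metal-free transfer would pay for all this in its barrier. For the energy of the reaction, the forecaster thought that the fluorines would make the new aldehyde a poor, electron-starved carbonyl. It reasoned that reducing the ketone would sacrifice its conjugation with the oxazole ring. Both effects were expected to push the reaction uphill.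

What follows is electronic energy at ωB97M-V/def2-TZVP on geometries from B3LYP-D3(BJ)/def2-SVP in the gas phase, with each barrier counted from the separated molecules, wherever nothing else is named.

How high, then, does the saddle point lie? The calculation places it at a barrier of 34.9 kcal/mol above the separated molecules, in electronic energy at ωB97M-V/def2-TZVP//B3LYP-D3(BJ)/def2-SVP in the gas phase. The blind forecast of 42.0 kcal/mol for the barrier in electronic energy above the separated molecules at ωB97M-V/def2-TZVP//B3LYP-D3(BJ)/def2-SVP in the gas phase came out 7.1 kcal/mol too high.

That figure is one of several for the same saddle point, and the first departure from the bare electronic energy brings in the vibrations. Zero-point energy yields a barrier of 31.7 kcal/mol above the separated molecules, in electronic energy with zero-point energy at ωB97M-V/def2-TZVP//B3LYP-D3(BJ)/def2-SVP in the gas phase. The thermal correction to enthalpy comes next, with a barrier of 31.1 kcal/mol above the separated molecules, in enthalpy at ωB97M-V/def2-TZVP//B3LYP-D3(BJ)/def2-SVP in the gas phase. The step to free energy gives a barrier of 44.6 kcal/mol above the separated molecules, in free energy (harmonic, 1 atm) at ωB97M-V/def2-TZVP//B3LYP-D3(BJ)/def2-SVP in the gas phase.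

The treatment of low modes after Grimme gives each vibration an entropy between that of a harmonic oscillator and that of a free rotor, closer to the rotor the softer the vibration, while zero-point energy and enthalpy stay harmonic. This treatment gives a barrier of 45.5 kcal/mol above the separated molecules, in free energy (low modes after Grimme, 1 atm) at ωB97M-V/def2-TZVP//B3LYP-D3(BJ)/def2-SVP in the gas phase. A change of standard state brings a barrier of 42.7 kcal/mol above the separated molecules, in free energy (harmonic, 1 M) at ωB97M-V/def2-TZVP//B3LYP-D3(BJ)/def2-SVP in the gas phase. With the soft modes handled as just described, the same change brings a barrier of 43.6 kcal/mol above the separated molecules, in free energy (low modes after Grimme, 1 M) at ωB97M-V/def2-TZVP//B3LYP-D3(BJ)/def2-SVP in the gas phase.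

All of these counts start from the separated molecules. The other starting point is the complex of the two partners. From there the climb comes out as a barrier of 40.6 kcal/mol above the complex of the two partners, in electronic energy at ωB97M-V/def2-TZVP//B3LYP-D3(BJ)/def2-SVP in the gas phase. The same starting point, with the soft modes treated as before, gives a barrier of 38.7 kcal/mol above the complex of the two partners, in free energy (low modes after Grimme, 1 atm) at ωB97M-V/def2-TZVP//B3LYP-D3(BJ)/def2-SVP in the gas phase.

Where does the step lead? The path ends with a reaction energy of 10.7 kcal/mol between the minima at the two ends of the path, in electronic energy at ωB97M-V/def2-TZVP//B3LYP-D3(BJ)/def2-SVP in the gas phase. The same two minima show a reaction energy of 11.3 kcal/mol between the minima at the two ends of the path, in electronic energy at B3LYP-D3(BJ)/def2-SVP in the gas phase. The products, once apart, show a reaction energy of 9.3 kcal/mol between the separate, relaxed molecules of the two sides, in electronic energy at ωB97M-V/def2-TZVP//B3LYP-D3(BJ)/def2-SVP in the gas phase. The blind forecast of 7.0 kcal/mol for the reaction energy in electronic energy between the separate, relaxed molecules of the two sides at ωB97M-V/def2-TZVP//B3LYP-D3(BJ)/def2-SVP in the gas phase came out 2.3 kcal/mol too low.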